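How high is the barrier for this step, and what do the two protons look like at its saddle point: `CC(C)(C)O[C@@](Oc1ccccc1)([N@@H+:9]1CC[C@@]23C[C@@H]4C[C@@H](C[C@@H](C4)[C@H]21)C3)[O-:3].[c:1]1(cccc[nH:8]1)=[O:10]>>c1cc(O[C@@]([OH:3])([N:9]2[C@@H]3[C@H]4C[C@H]5C[C@@]3(C[C@H](C5)C4)CC2)OC(C)(C)C)ccc1.c1cc[c:1]([n:8]c1)[OH:10]`?

The forecaster thought that separated charges on neighbouring centres would be very costly in the gas phase. Let us look at the drawing to see where those charges are. In the substrate, one carbon bears the tert-butoxy group, the phenoxy group, O3 with a negative charge, and the ring nitrogen N9 with a positive charge. N9 carries H9. In the pyridone, H8 sits on the ring nitrogen N8, and O10 is double-bonded to C1. Compare the two sides of the arrow and you can count the changes. Two bonds form, O3-H8 and H9-O10. Two bonds break, N9-H9 and N8-H8.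

What happens here is a proton relay through 2-pyridone that turns a zwitterionic tetrahedral adduct into the neutral form.

Now follow the forecast patiently. The forecaster reasoned that neutralising those charges should be strongly downhill. It concluded that the barrier should be small. The forecaster judged that the main cost would be partial ion-pair character at the saddle point. It expected charge relief from the nearby alkoxide to offset much of that cost. For the protons, the forecaster reasoned that H8 moving toward the naked alkoxide would be the strongest pairing of acid and base. It expected N8-H8 to be clearly stretched at the transition state. The forecaster argued that O10 would become strongly basic only once the pyridone had lost H8. It expected N9-H9 to be stretched less, and somewhat elongated by its weak contact with O10.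

So what comes out of the calculation? The source of both energies and geometries is OrbMol v2, which is a neural network potential. Now for the energies: gas-phase electronic energy is meant, counted from the reactant-side minimum; at the reactant end the molecules lie together as a single complex. The calculation shows a 7.3 kcal/mol barrier. The blind guess of 3.0 kcal/mol for the barrier was 4.3 kcal/mol too low. The overall balance of the step is a reaction energy of 3.1 kcal/mol between the two end minima, where the products lie together as one complex. At this level the step is uphill between those minima, so the guess that it would be strongly downhill did not hold. The barrier starts from a single arrangement and conformer of the partners, and a lower one is not ruled out.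

Next come the bonds themselves. The bond orders are Wiberg values, from GFN2-xTB. The saddle point carries O3-H8 with a bond order of 0.69 in the transition state and H9-O10 with a bond order of 0.38. For the bonds that break, the same structure shows N9-H9 with a bond order of 0.50 and N8-H8 with a bond order of 0.16. The carbonyl bond of the pyridone appears as O10-C1 with a bond order of 1.28. In lengths, O3-H8 in the transition state, 1.04 Å, is shorter than H9-O10, 1.28 Å.

Now take the proton on the ring nitrogen of the substrate. The reactant has N9-H9 measuring 1.04 Å at the reactant end, and the optimised saddle point has N9-H9 of length 1.23 Å at the saddle. The guess of 1.12 Å for N9-H9 came out 0.11 Å too short.

The pyridone's own proton remains. The reactant shows an N8-H8 distance of 1.05 Å at the reactant end, and the saddle point shows N8-H8 at 1.57 Å at the transition state. The forecast of 1.25 Å for N8-H8 came out 0.32 Å too short. The potential approximates ωB97M-V/def2-TZVPD. To match DFT on similar steps, the energy of the saddle point was lowered by three tenths of a kcal/mol. Electronic energies hold no zero-point energy, while a hydrogen moves in this step.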